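Exam question: what happens, bond by bond and in energy, when nitrous oxide `[N-]=[N+]=O` adds to the alkene `CC(=O)OC1=CCCCC1` in the step `[N-:1]=[N+:2]=[O:3].CC(=O)O[C:4]1=[CH:9]CCCC1>>CC(=O)O[C@:4]12CCCC[C@H:9]1[O:3][N:2]=[N:1]2`?

Answer. The alkene is a six-membered carbon ring with an acetoxy group on one carbon of its double bond. That carbon is C4, and it bears the acetoxy oxygen, a ring methylene and the double bond to C9. C9, the other alkene carbon, bears one hydrogen and a second ring methylene. In the labelled form `[N-:1]=[N+:2]=[O:3]`, nitrous oxide is a chain of three atoms with no further groups: N1 at one end with the formal negative charge, N2 in the middle with the formal positive charge, and O3 at the other end. The step drawn here, read from left to right, is a 1,3-dipolar cycloaddition of nitrous oxide to an alkene.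

Reading the two sides of the arrow, O3 ends up on C9 and N1 ends up on C4. Two bonds form, O3-C9 and N1-C4. C9-C4 drops to a single bond, and O3-N2 drops to a single bond. N1 and N2 are drawn doubly bonded on both sides of the arrow. A ring closes through O3, N2, N1, C4 and C9, as drawn in `CC(=O)O[C@:4]12CCCC[C@H:9]1[O:3][N:2]=[N:1]2`. In that structure C4 carries the acetoxy oxygen, N1, C9 and a ring methylene, and C9 carries O3, C4, a hydrogen and a ring methylene.

Several things are open. Where on the path does the transition state lie, and how high is it? Do the two new bonds change together or one after the other? And how far does a point beyond the transition state still stand above the product end of the path?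

For the numbers that now come, unless something else is named, an energy here is an electronic energy at B3LYP-D3(BJ)/def2-SVP in the gas phase, and a barrier is counted from the complex of the two partners. The bond orders are of Wiberg's kind, in the IAO basis and the charges are IAO charges.

The path is followed from the reactant end through the stretch in which the bonds change. The atoms to watch are O3 and C9 on one side of the new ring and N1 and C4 on the other. At 5% of the stretch of the path in which the bonds change the electronic energy at B3LYP-D3(BJ)/def2-SVP in the gas phase is 18.5 kcal/mol above the complex of the two partners, with O3-C9 at 2.40 Å (bond order 0.06), N1-C4 at 2.41 Å (0.07).

The next place to look is the top of the energy profile. The transition state comes at 42% of the stretch of the path in which the bonds change, and judged by how far the bond changes have come, the transition state is early. At that saddle point the calculation finds a 29.9 kcal/mol barrier in electronic energy above the complex of the two partners at B3LYP-D3(BJ)/def2-SVP in the gas phase, beside a 33.4 kcal/mol barrier in electronic energy above the complex of the two partners at ωB97M-V/def2-TZVP//B3LYP-D3(BJ)/def2-SVP in the gas phase.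

Now for the two new bonds and their timing. Along the path the bonds change in one stage. O3-C9 reaches half of its change at 54% of the stretch of the path in which the bonds change, and N1-C4 reaches half of its change at 48% of that stretch.

What remains is the far side of the barrier, where the same two distances are the things to look at. At 74% of the stretch of the path in which the bonds change the electronic energy at B3LYP-D3(BJ)/def2-SVP in the gas phase is 17.5 kcal/mol above the complex of the two partners, with O3-C9 at 1.80 Å (bond order 0.67), N1-C4 at 1.72 Å (0.77). At 74% of that stretch the path is not yet at its end: the energy there lies 23.5 kcal/mol above the minimum at the product end of the path. The calculation gives a -6.0 kcal/mol reaction energy in electronic energy between the minima at the two ends of the path at B3LYP-D3(BJ)/def2-SVP in the gas phase. For steps of this kind the more reliable ωB97M-V/def2-TZVP puts the reaction energy about 6 kcal/mol lower than B3LYP-D3(BJ)/def2-SVP does, which would make it about -12 kcal/mol for this step.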